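In `C1N[CH2:5][C@H:3]([OH:8])[C:2]1=[O:9]>>C1N[CH2:5][C:2]1([OH:9])[CH:3]=[O:8]`, C5-C2 and O9-H8 have to be made and C3-C5 and O8-H8 broken: how high is the barrier of this step, how does it stand among its like, and what is to be allowed for on a next step of the kind? What changes in this step is this: a carbon-carbon bond forms, a hydrogen-oxygen bond forms, a carbon-carbon bond breaks, a hydrogen-oxygen bond breaks, a carbon-oxygen single bond becomes a double bond and a carbon-oxygen double bond becomes a single bond; the class of this step holds steps that start from one molecule, taken from two public data sets and computed anew, that share one pattern of such changes with it. Membership goes by the changing bonds and by which of them share an atom, not by what else the molecule bears; the largest member has 10 non-hydrogen atoms. The reactant `[O:9]=[C:2]1CN[CH2:5][C@@H:3]1[OH:8]` is a cyclic hydroxy ketone, a five-membered ring of one nitrogen and four carbons. The nitrogen, a secondary amine, is bonded to the methylene carbon C5 and to a further methylene carbon that carries no label. C5 is bonded to C3, a stereocentre bearing one hydrogen and the hydroxyl group O8-H8. C3 is bonded to the ketone carbon C2, whose carbonyl oxygen is O9, and C2 is bonded to the unlabelled methylene carbon, which completes the ring. O8-C3 rises to a double bond and C2-O9 drops to a single bond. At the saddle point C5, C2, O9, H8, O8 and C3 form a ring of six atoms. The product `[O:8]=[CH:3][C:2]1([OH:9])CN[CH2:5]1` has a new four-membered ring of the nitrogen, the two methylene carbons and C2, which now bears the hydroxyl group O9-H8 and the aldehyde carbon C3, with O8 as its carbonyl oxygen. The geometries come from B3LYP-D3(BJ)/def2-SVP; the barriers, electronic energies in the gas phase, count from the minimum at the reactant end of the path. +0.4 kcal/mol: by so much this step's barrier moves from M06-2X/def2-TZVP, 54.3 kcal/mol, to ωB97M-V/def2-TZVP, 54.7 kcal/mol. Over 178 steps of the class, computed alike, that change has a median of +0.4 kcal/mol; its middle eight tenths run from -0.5 kcal/mol to +2.2 kcal/mol: this step lies inside that span. In the median the class hardly moves, by +0.4 kcal/mol: what matters is the allowance; take the barrier at M06-2X/def2-TZVP of a next step computed alike and add the median of its class; the barrier at ωB97M-V/def2-TZVP should lie within 1.8 kcal/mol of that: the sum lay that near in eight of ten or more of the steps counted. Left as it stands, this step's 54.3 kcal/mol at M06-2X/def2-TZVP lies 0.4 kcal/mol from its barrier at ωB97M-V/def2-TZVP; the class's median added gives a sum of 54.7 kcal/mol, 0.0 kcal/mol away: within the allowance. This step is itself among the 178 steps counted.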